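Start with the drawing. In `C[Se@@:9](=[O:5])[C@:8]1(c2ccccc2)CCC[CH2:7]1` the selenium Se9 carries a methyl group and the oxygen O5, and it sits on C8, which also bears a phenyl group. Next to C8 stands C7, a ring carbon that holds H7. The carbon ring has five members.

The whole step is `C[Se@@:9](=[O:5])[C@:8]1(c2ccccc2)CCC[CH2:7]1>>C[Se:9][OH:5].c1ccc([C:8]2=[CH:7]CCC2)cc1`. The step drawn here, read from left to right, is a selenoxide syn elimination. The H7-O5 bond forms, the H7-C7 and C8-Se9 bonds break, C7-C8 rises to a double bond, and Se9-O5 drops to a single bond. The phenyl group stays on C8.

From these structures one would expect an easy step. The forecaster reasoned that the C8-Se9 bond on such a substituted carbon should be weak. It reasoned that a ring of this size should reach the syn arrangement cheaply. The forecaster thought that conjugation of the new double bond with the phenyl group should help the transition state and the product alike. It argued that the oxygen on selenium should take up the proton easily. The forecaster judged that a strong oxygen-hydrogen bond and a conjugated pi bond would pay for the weak carbon-selenium bond and the carbon-hydrogen bond. It expected the overall change to run moderately downhill because the selenium product should gain no special stabilisation.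

To put numbers on this, what follows is electronic energy at ωB97M-V/def2-TZVP on geometries from B3LYP-D3(BJ)/def2-SVP in the gas phase, with each barrier counted from the reactant at its lowest located minimum, wherever nothing else is named. In the calculation the step faces a 24.1 kcal/mol barrier in electronic energy above the reactant at its lowest located minimum at ωB97M-V/def2-TZVP//B3LYP-D3(BJ)/def2-SVP in the gas phase. On the height of that climb, the blind forecast of 17.0 kcal/mol for the barrier in electronic energy above the reactant at its lowest located minimum at ωB97M-V/def2-TZVP//B3LYP-D3(BJ)/def2-SVP in the gas phase came out 7.1 kcal/mol too low.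

Now the same structures under other methods. With the saddle point and the minima on both sides kept as optimised at B3LYP-D3(BJ)/def2-SVP, the barrier in electronic energy above the reactant at its lowest located minimum in the gas phase comes to 13.7 kcal/mol at B3LYP-D3(BJ)/def2-SVP, 16.4 kcal/mol at PBE0-D3(BJ)/def2-SVP, 20.4 kcal/mol at ωB97X-D/def2-SVP and 24.1 kcal/mol at ωB97M-V/def2-TZVP. Taking one swap at a time, in electronic energy in the gas phase, the change from B3LYP-D3(BJ)/def2-SVP to PBE0-D3(BJ)/def2-SVP//B3LYP-D3(BJ)/def2-SVP raises the barrier, counted from the reactant at its lowest located minimum, by 2.7 kcal/mol. In electronic energy in the gas phase, the change from B3LYP-D3(BJ)/def2-SVP to ωB97X-D/def2-SVP//B3LYP-D3(BJ)/def2-SVP raises the barrier, counted from the reactant at its lowest located minimum, by 6.7 kcal/mol.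

Then comes the far side of the step. The path ends with a reaction energy of -10.6 kcal/mol in electronic energy between the minima at the two ends of the path at ωB97M-V/def2-TZVP//B3LYP-D3(BJ)/def2-SVP in the gas phase. The same two minima also show a reaction energy of -13.5 kcal/mol in electronic energy between the minima at the two ends of the path at B3LYP-D3(BJ)/def2-SVP in the gas phase. Apart, the two sides show a reaction energy of -0.3 kcal/mol in electronic energy between the separate, relaxed molecules of the two sides at ωB97M-V/def2-TZVP//B3LYP-D3(BJ)/def2-SVP in the gas phase. The blind forecast of -9.0 kcal/mol for the reaction energy in electronic energy between the separate, relaxed molecules of the two sides at ωB97M-V/def2-TZVP//B3LYP-D3(BJ)/def2-SVP in the gas phase came out 8.7 kcal/mol too low.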